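The methoxymethyl member: `COC[C:3]1=[CH:9][CH:8]=[CH:4][C@H:1]1[SiH3:7]>>COC[C:3]1([SiH3:7])[CH:9]=[CH:8][CH:4]=[CH:1]1`

The methoxy member: `CO[C:3]1=[CH:9][CH:8]=[CH:4][C@@H:1]1[SiH3:7]>>CO[C:3]1([SiH3:7])[CH:9]=[CH:8][CH:4]=[CH:1]1`

Taken from left to right as drawn, the one reaction is a [1,5]-sigmatropic shift of a silyl group around a cyclopentadiene ring and so is the other.

Same in the methoxymethyl member and the methoxy member: the left-hand side is a five-membered carbon ring in which C1 carries the silyl group and one hydrogen, C3 is double-bonded to C9, and C8 is double-bonded to C4. The right-hand side is that ring with the silyl group on C3 and a hydrogen on C1. Si7-C3 forms and Si7-C1 breaks. C1-C4 rises to a double bond, C9-C8 rises to a double bond, C3-C9 drops to a single bond and C8-C4 drops to a single bond. The one group that is changed sits on C3: methoxymethyl in the methoxymethyl member, methoxy in the methoxy member. That puts it on an atom whose bonds change, on each side. In the methoxy member its oxygen is bonded straight to C3; in the methoxymethyl member a methylene carbon stands between that oxygen and C3.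

The same structures, those optimised in the gas phase, are used in both media; lower means more negative or less positive, and a lower member is named only where the two differ by more than 1.0 kcal/mol; what is compared throughout is the electronic reaction energy at B3LYP-D3(BJ)/def2-SVP; either member's reaction energy is a difference between the reactant and the product, each at its lowest located minimum: right-hand side less left-hand side.

In the gas phase the reaction energy of the methoxymethyl member is 3.0 kcal/mol and that of the methoxy member 14.8 kcal/mol; the two differ by 11.8 kcal/mol, with the methoxymethyl member the lower.

For the reaction energy in a conductor-like polarizable continuum model of toluene the calculation returns 3.2 kcal/mol for the methoxymethyl member and 14.8 kcal/mol for the methoxy member: a difference of 11.6 kcal/mol, and the methoxymethyl member lies lower.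

On paper, the methoxy member's reaction forwards and the methoxymethyl member's backwards add up to an exchange, whose energy is the methoxy member's reaction energy less the methoxymethyl member's.

The methoxymethyl member's reaction energy shifts by +0.2 kcal/mol between the gas phase and the conductor-like model of toluene; the methoxy member's shifts by 0.0 kcal/mol; the difference was +11.8 kcal/mol and becomes +11.6 kcal/mol: a change of 0.2 kcal/mol.

The count for this class covers 127 pairs built from 106 reactions: this change of medium shifts a reaction energy by 0.1 kcal/mol and the difference within a pair by 0.2 kcal/mol, median sizes; in eight pairs out of ten the difference changes by at most 0.3 kcal/mol; of 108 pairs with a lower member in the gas phase, that member is still the lower in the conductor-like model of toluene in 105, the other one in none, and the call is too close in 3; this pair was itself counted.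

If a further pair from the class is to be judged, the difference in the conductor-like model of toluene can be put equal to the one in the gas phase, a rule that is off by 0.3 kcal/mol or less eight times out of ten; the lower member stays the lower in 105 of 108 pairs that can be ranked; single reaction energies are shifted no more than differences in this class: 0.1 kcal/mol against 0.2 kcal/mol in the median; agreement between the two settings is counted; the accuracy of the continuum model is a separate matter.

This pair: a change of 0.2 kcal/mol in the difference, within the 0.3 kcal/mol that covers eight pairs in ten; in the gas phase as in the conductor-like model of toluene, the lower reaction energy belongs to the methoxymethyl member.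

How often such an estimate holds was counted on some computed cases of the class; for further cases it may hold less often.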